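For the step `COC(=O)[CH:7]=[N+:5]=[N-:8].CC(C)OC[C:6]#[CH:2]>>COC(=O)[C@H:7]1[N:5]=[N:8][CH:2]=[C:6]1COC(C)C`, how high is the barrier, and how far does the number differ from level to level?

Two bonds have to be made, C7-C6 and N8-C2. No two atoms lose their link to each other: C7-N5 drops to a single bond, and C6-C2 goes from a triple bond to a double bond. The new bonds join the two ends of the diazo unit, C7 and N8, to the two alkyne carbons, so a ring of five atoms closes from C7, N5, N8, C2 and C6. C7 keeps the ester group and its hydrogen, C6 keeps the side chain with the isopropyl ether, and C2 keeps its hydrogen. As drawn, from left to right, this step is a 1,3-dipolar cycloaddition of a diazo compound to an alkyne.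

The saddle point of this step and the minima on both sides were optimised at B3LYP-D3(BJ)/def2-SVP, in gas phase. At the saddle point the reacting atoms form a ring of five atoms, and the carbonyl group on C7 is s-trans, with its oxygen on the side of its bond to C7 away from the double bond C7-N5. Two further levels, PBE0-D3(BJ)/def2-TZVP and ωB97X-D/def2-TZVP, are single points on those structures. What does going to each of them do to the barrier, and by how much? What barrier stands at each level? And what reaction energy?

Unless something else is named, barriers are counted from the separated molecules and given in electronic energy, in the gas phase, at B3LYP-D3(BJ)/def2-SVP. Taking the two single-point levels in turn, going from B3LYP-D3(BJ)/def2-SVP to PBE0-D3(BJ)/def2-TZVP//B3LYP-D3(BJ)/def2-SVP, in electronic energy in the gas phase, raises the barrier, counted from the separated molecules, by 2.8 kcal/mol. For the remaining level, going from B3LYP-D3(BJ)/def2-SVP to ωB97X-D/def2-TZVP//B3LYP-D3(BJ)/def2-SVP, in electronic energy in the gas phase, raises the barrier, counted from the separated molecules, by 7.5 kcal/mol.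

Now to the barriers themselves, in the same order of levels, with the geometry's own level at the head. Keeping the structures of the saddle point and of the minima on both sides as B3LYP-D3(BJ)/def2-SVP gave them, the barrier in electronic energy above the separated molecules in the gas phase is 13.1 kcal/mol at B3LYP-D3(BJ)/def2-SVP, 15.9 kcal/mol at PBE0-D3(BJ)/def2-TZVP and 20.6 kcal/mol at ωB97X-D/def2-TZVP.

The two ends of the path remain. The calculation places between them a reaction energy of -49.1 kcal/mol between the separate, relaxed molecules of the two sides, in electronic energy at B3LYP-D3(BJ)/def2-SVP in the gas phase. Next in the order comes a reaction energy of -51.5 kcal/mol between the separate, relaxed molecules of the two sides, in electronic energy at PBE0-D3(BJ)/def2-TZVP//B3LYP-D3(BJ)/def2-SVP in the gas phase. The last entry is a reaction energy of -47.7 kcal/mol between the separate, relaxed molecules of the two sides, in electronic energy at ωB97X-D/def2-TZVP//B3LYP-D3(BJ)/def2-SVP in the gas phase.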